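Question: which bonds change in this step, and how high is its barrier? In `[H]/N=[CH:6]\[C:3](=C)/[N:2]=[C:5](\C)CN>>[H]/N=[CH:6]\[N+:2]([C-:3]=C)=[C:5](\C)CN`, the reactant has an imine group on C6, a terminal methylene group on C3, and on N2 a double bond to C5, which bears a methyl group and an aminomethyl group. A carbon-nitrogen bond forms and a carbon-carbon bond breaks: this step and the other members of its class, steps that start from one molecule, taken from two public data sets and computed anew, share this pattern of bonds. The class takes in which changing bonds share an atom and leaves out all else in a structure; in size the members go up to 10 non-hydrogen atoms. The reactant is a neutral open chain with no ring. Its backbone reads from the imine nitrogen through C6 and C3 to N2 and on to C5. C3 has three neighbours among the heavy atoms: C6, N2 and the methylene carbon, to which it is double-bonded. C6 bears one hydrogen and a double bond to the imine nitrogen, and C3 is its only carbon neighbour. N2 has two neighbours, C3 and C5. The two bonds marked by the drawing share C6: C3-C6 breaks, and C6-N2 is the new bond. In the product, N2 has three carbon neighbours, C3, C5 and C6, and bears a formal positive charge. C3 is now bonded to N2 and the methylene carbon alone, and bears a formal negative charge. The two formal charges stand on neighbouring atoms, and the molecule as a whole is neutral. The two barriers told here count from the minimum at the reactant end of the path; in this class one molecule passes through the saddle point; all at B3LYP-D3(BJ)/def2-SVP, geometries and harmonic frequencies too, as an ideal gas at 298.15 K and 1 atm. From electronic to Gibbs free energy a barrier adds three changes: zero-point energy, thermal enthalpy, and entropy times minus the temperature. For this step the calculation gives 75.2 kcal/mol in electronic energy and 73.9 kcal/mol in free energy: its correction is -1.3 kcal/mol. In the 250 steps counted for this class the median correction is -2.0 kcal/mol, four in five from -3.3 kcal/mol to -1.3 kcal/mol; this step's correction lies at the upper end of that range. To estimate a further step of this class, take 2.0 kcal/mol off its electronic barrier and expect to be within 1.3 kcal/mol, as for at least four in five counted steps. 75.2 kcal/mol less 2.0 kcal/mol leaves 73.2 kcal/mol; computed: 73.9 kcal/mol; the gap, 0.7 kcal/mol, lies inside the margin.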